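The step `C/[CH:1]=[C:7]1\C[C:8](=[C:4]=O)O1>>C[CH:1]1[C:4](=O)[C:8]23C[C:7]21O3` starts with a methyl group and a hydrogen on C1 and with an oxygen doubly bonded to C4. Sorted by what happens to the bonds, this step stands with steps that start from one molecule, from a public data set, recomputed at one level, in which likewise two carbon-carbon bonds form and two carbon-carbon double bonds become single bonds. For the class it counts which bonds change and which of them share an atom, nothing else in the molecule; no member has more than 9 non-hydrogen atoms. The reactant `C/[CH:1]=[C:7]1\C[C:8](=[C:4]=O)O1` is built on a four-membered ring of C7, a methylene carbon, C8 and a ring oxygen. C7 and C8 are each bonded to the methylene carbon and to the ring oxygen, and no bond joins them in the reactant. Outside the ring, C7 carries C1 by a double bond, and C8 carries C4 by a double bond, with C4 the central carbon of a ketene unit. In the step, C8-C7 forms across the ring, and C1-C4 forms between the two outer carbons. C8-C4 drops to a single bond, and C7-C1 drops to a single bond. At the saddle point the reacting atoms form a ring of four atoms. The product `C[CH:1]1[C:4](=O)[C:8]23C[C:7]12O3` has a new carbocycle through C1, C4, C8 and C7, and two new three-membered rings share C8-C7, one closed by the methylene carbon and one by the oxygen. C1 now bears the methyl group, a hydrogen, C4 and C7, C4 is a ketone carbonyl carbon between C1 and C8, and C7 and C8 each bear four single bonds, all within rings. One level throughout, B3LYP-D3(BJ)/def2-SVP, gas phase, geometries and harmonic frequencies included; in this class one molecule passes through the saddle point; each barrier is taken from the minimum at the reactant end of the path. At absolute zero the vibrations still hold energy, the zero-point energy; its change up to the saddle point corrects the electronic barrier. This step's barrier: 66.2 kcal/mol in electronic energy, 64.5 kcal/mol with zero-point energy; the correction is -1.7 kcal/mol. 45 steps of the class are counted: their median correction is -1.7 kcal/mol, and four of five run from -2.5 kcal/mol to -0.2 kcal/mol; this step's correction lies inside that range. To estimate a further step of this class, take 1.7 kcal/mol off its electronic barrier and expect to be within 1.5 kcal/mol, as for at least four in five counted steps. On this step the rule predicts 64.5 kcal/mol, the calculation finds 64.5 kcal/mol, 0.0 kcal/mol away, inside the margin.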